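How can one saddle point have several different barriers, and which of them belongs to this step?

Let us begin with the structures, because the groups around the reacting atoms tell us what has to change. The step as drawn is `Fc1cccc([C:2]2([C:6](=[O:8])[N-:9][Cl:7])CC2)c1>>Fc1cccc([C:2]2([N:9]=[C:6]=[O:8])CC2)c1.[Cl-:7]`. The anion on the left holds a three-membered carbon ring and a benzene ring bearing fluorine. C2 belongs to the small ring, carries the aromatic ring and is joined to the carbonyl carbon C6. C6 carries the oxygen O8 and the nitrogen N9. N9 has the formal negative charge and also bears the chlorine Cl7. On the right, N9 sits on C2, and the chlorine stands alone as a chloride ion. Reading the two sides against each other, C2-N9 forms, C2-C6 breaks and N9-Cl7 breaks, while C6-N9 rises to a double bond.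

The step drawn here, read from left to right, is a Hofmann rearrangement of an N-haloamide anion to an isocyanate and a halide ion.

Now your question can be put for this molecule. How high is the barrier of this step? What number does each kind of energy attach to the same saddle point? What does the treatment of low modes do, and what does the standard state do?

We need a convention before any energy: unless something else is named, an energy here is an electronic energy at ωB97M-V/def2-TZVP on geometries from B3LYP-D3(BJ)/ma-def2-SVP (with p functions on hydrogen) in a conductor-like polarizable continuum model of water and a barrier is counted from the reactant at its lowest located minimum; the geometries were optimised in that medium too. The bare electronic energy gives a barrier that comes to 20.9 kcal/mol in electronic energy above the reactant at its lowest located minimum at ωB97M-V/def2-TZVP//B3LYP-D3(BJ)/ma-def2-SVP (with p functions on hydrogen) in a conductor-like polarizable continuum model of water. With zero-point energy included, the calculation arrives at a barrier that comes to 19.2 kcal/mol in electronic energy with zero-point energy above the reactant at its lowest located minimum at ωB97M-V/def2-TZVP//B3LYP-D3(BJ)/ma-def2-SVP (with p functions on hydrogen) in a conductor-like polarizable continuum model of water. Passing to enthalpy, the step has a barrier that comes to 19.4 kcal/mol in enthalpy above the reactant at its lowest located minimum at ωB97M-V/def2-TZVP//B3LYP-D3(BJ)/ma-def2-SVP (with p functions on hydrogen) in a conductor-like polarizable continuum model of water.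

The free energy of activation is the difference in free energy between the transition state and the reactant, the quantity that enters the rate constant of a step.

The harmonic treatment brings us to a barrier that comes to 19.2 kcal/mol in free energy (harmonic, 1 atm) above the reactant at its lowest located minimum at ωB97M-V/def2-TZVP//B3LYP-D3(BJ)/ma-def2-SVP (with p functions on hydrogen) in a conductor-like polarizable continuum model of water. With the low modes handled after Grimme, the step shows a barrier that comes to 19.0 kcal/mol in free energy (low modes after Grimme, 1 atm) above the reactant at its lowest located minimum at ωB97M-V/def2-TZVP//B3LYP-D3(BJ)/ma-def2-SVP (with p functions on hydrogen) in a conductor-like polarizable continuum model of water. The standard state comes next, and the harmonic treatment now gives a barrier that comes to 19.2 kcal/mol in free energy (harmonic, 1 M) above the reactant at its lowest located minimum at ωB97M-V/def2-TZVP//B3LYP-D3(BJ)/ma-def2-SVP (with p functions on hydrogen) in a conductor-like polarizable continuum model of water. The same standard state with the low modes after Grimme gives a barrier that comes to 19.0 kcal/mol in free energy (low modes after Grimme, 1 M) above the reactant at its lowest located minimum at ωB97M-V/def2-TZVP//B3LYP-D3(BJ)/ma-def2-SVP (with p functions on hydrogen) in a conductor-like polarizable continuum model of water.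

So the saddle point stays one structure, and each of these quantities is a separate way of counting its height. Where does the step lead?

The step ends with a -36.7 kcal/mol reaction energy in electronic energy between the minima at the two ends of the path at ωB97M-V/def2-TZVP//B3LYP-D3(BJ)/ma-def2-SVP (with p functions on hydrogen) in a conductor-like polarizable continuum model of water. The calculation also gives a -44.3 kcal/mol reaction energy in electronic energy between the minima at the two ends of the path at B3LYP-D3(BJ)/ma-def2-SVP (with p functions on hydrogen) in a conductor-like polarizable continuum model of water.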